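How high is the barrier when the amide on an aromatic amine flips over? In each the step is a rotation around the bond from carbon to nitrogen in an N-aryl amide. For each drawing I run the same checklist: the carbonyl carbon on the axis, its oxygen, what that carbon hangs on, then what the nitrogen carries. The energies and structures were obtained with OrbMol v2, a neural network potential.

First up is `Clc1[c:3](cc(C(=O)OC)cc1)[C:5]([NH:6][c:7]1cc2cnc(OC)nc2[nH]c1=[O:1])=[O:2]`, molecule A. C5 carries O2 and hangs on C3 of a benzene ring, with a chlorine on the ring carbon beside C3 and, on the other side of C3, past a ring hydrogen, a methyl ester. N6 carries H6 and C7, and C7 belongs to a pyridone ring fused to a pyrimidine with a methoxy group; O1 is the ring carbonyl oxygen on the carbon beside C7. C7 and H6 of molecule A trade places: C7 is on the side of O2 in the form it leaves, H6 in the form it reaches. C5-N6 of molecule A is 1.36 Å in the form it leaves, 1.46 Å at the saddle point and 1.38 Å in the form it reaches. The contact H6···O1 of molecule A goes from 2.1 Å in the form it leaves to 3.7 Å at the saddle and to 3.5 Å in the form it reaches. C3-C5 of molecule A turns as well on the way, and the group joined through N6-C7 of molecule A turns as well.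

Then comes `Cc1c[c:12](n(C)n1)[C:13]([NH:11][c:9]1cc(Oc2ccc3nc(cn3n2)NC(=O)C2CC2)ccc1F)=[O:8]`, molecule B. C13 carries O8 and hangs on C12 of a pyrazole ring, with a methyl group on the ring nitrogen beside C12 and another on a ring carbon across the ring. N11 carries H11 and C9, and C9 belongs to a benzene ring with a fluorine beside it. Further round, an ether oxygen leads to an imidazopyridazine bearing a cyclopropane amide. The side of O8 of molecule B is held by H11 in the form it leaves and by C9 in the form it reaches. At the saddle point C13-N11 of molecule B comes to 1.45 Å; it is 1.38 Å in the form it leaves and 1.37 Å in the form it reaches. C12-C13 of molecule B turns as well on the way, and N11-C9 of molecule B turns as well on the way.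

Last is `c1(c(cc(NC([C:17]([NH:15][c:19]2c(Cl)cccc2)=[O:16])=[O:18])cc1)F)OCC(O)=O`, molecule C. C17 carries O16 and bonds straight to a second carbonyl carbon, the one holding O18, which makes this an oxalic diamide. N15 carries H15 and C19, and C19 belongs to a benzene ring with a chlorine beside it. Beyond the second carbonyl, another amide nitrogen leads to a fluorinated benzene ring with an oxyacetic acid tail. The side of O16 of molecule C is held by C19 in the form it leaves and by H15 in the form it reaches. C17-N15 of molecule C reads 1.43 Å in the transition structure, against 1.34 Å in the form it leaves and 1.35 Å in the form it reaches. At the transition state the distance H15···O18 of molecule C comes to 3.4 Å; it is 2.1 Å in the form it leaves and 3.8 Å in the form it reaches. N15-C19 of molecule C turns as well on the way. The potential stands in for ωB97M-V/def2-TZVPD.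

How do the barriers rank? Gas-phase electronic energy is meant, counted from the starting form. The calculation finds a saddle point 18.9 kcal/mol above the start for molecule A. Each barrier comes from one starting conformer only. The step of molecule A ends 6.9 kcal/mol above its start. Next on the page comes a barrier of 13.7 kcal/mol for molecule B. The second minimum of molecule B sits 1.7 kcal/mol above the first. One transition state was located per molecule, and more may exist. The last entry is a saddle point 25.6 kcal/mol above the start for molecule C. Counted from the start, the final form of molecule C is 8.3 kcal/mol higher. The barriers rise in the order molecule B, molecule A, molecule C. One note to self before I reuse that order. The molecules differ in more than the groups next to the axis.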